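The question is what has to happen to the bonds in `C[C:5](=[O:7])[N-:1][N+:4]#[C:8]c1ncco1>>C[c:5]1[o:7][c:8](-c2ncco2)[n:4][n:1]1`, and how high the barrier of this ring closure is. One new bond has to be made, C8-O7, and three existing bonds have to change their order: N1-C5, C5-O7 and C8-N4. No bond breaks as drawn.

The reactant `C[C:5](=[O:7])[N-:1][N+:4]#[C:8]c1ncco1` is an open chain that reads O7, C5, N1, N4, C8. O7 is doubly bonded to C5, which carries the methyl group. C5 is singly bonded to N1, which bears the formal negative charge. N1 is bonded to N4, which bears the formal positive charge, and N4 is triply bonded to C8, which carries the oxazole ring. O7 and C8 are the two ends of this chain, so a bond between them closes a ring.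

The product `C[c:5]1[n:1][n:4][c:8](-c2ncco2)[o:7]1` contains that ring, an oxadiazole of five atoms: C5, O7, C8, N4 and N1. The methyl group stays on C5 and the oxazole ring stays on C8. Written with alternating bonds, the new ring has double bonds at N1-C5 and C8-N4 and single bonds from O7 to both of its carbons.

Four electron pairs shift in the drawing. The lone pair on N1 becomes the added N1-C5 bond, the pair given up by C5-O7 stays on O7 while a lone pair of O7 becomes C8-O7, and one pair of C8-N4 moves onto N4. Both formal charges are gone in the product. The bond between the two nitrogens is single on both sides as drawn, and the oxazole ring keeps all its bonds.

Each number in a solvent rests on single points at the gas-phase geometries, in electronic energy at B3LYP-D3(BJ)/def2-SVP, and is set against the gas phase; the barrier is counted from the minimum at the reactant end of the path; up to 0.5 kcal/mol counts as about the same. In the calculation the ring closure has a barrier of 7.1 kcal/mol in the gas phase. In acetonitrile the conductor-like model lowers the barrier by 0.1 kcal/mol and SMD leaves it unchanged to the tenth of a kcal/mol: both count as about the same as in the gas phase. In toluene the conductor-like model leaves the barrier unchanged to the tenth of a kcal/mol and SMD raises it by 0.6 kcal/mol: the first counts as about the same as in the gas phase. Between the two solvents in the conductor-like model the barrier differs by 0.1 kcal/mol, which counts as about the same. The charges are IAO charges. The labelled atoms are the nitrogens N1 and N4, the carbon C5 that bears the methyl group, its oxygen O7 and the carbon C8 that bears the oxazole ring, and at them C8-O7 forms, N1-C5 rises to a double bond, C5-O7 drops to a single bond and C8-N4 drops to a double bond. The labelled atoms bear about as much charge, whatever its sign, at the transition state as at the reactant end of the path. Of every 100 steps computed alike whose labelled atoms bear about as much charge, signs aside, at the transition state, acetonitrile in the conductor-like model lowers the barrier in 46, leaves it about the same in 36 and raises it in 18: this step is one of the 36 with about the same barrier; in SMD acetonitrile leaves this step's barrier about the same.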